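Could you take me through this reaction along its path, starting from the two reactants?

Gladly. Let us begin at the reactant end, with the reaction as drawn: `CS(=O)(=O)[N:7]=[N+:9]=[N-:2].COC[C:8]#[CH:5]>>COC[c:8]1[n:2][n:9][n:7](S(C)(=O)=O)[cH:5]1`. The step drawn here, read from left to right, is a 1,3-dipolar cycloaddition of an azide to an alkyne.

At this end stand two separate molecules, and it pays to read each one slowly. One is `CS(=O)(=O)[N:7]=[N+:9]=[N-:2]`. Its three nitrogens form a chain: N7 carries the sulfonyl group with its methyl, N9 stands in the middle with a formal positive charge, and N2 is the terminal atom with a formal negative charge. The other is `COC[C:8]#[CH:5]`. Here C8 and C5 share the triple bond; C5 is the terminal carbon and carries the hydrogen, and C8 carries the methoxymethyl chain.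

Now the other side of the arrow. There stands one molecule, `COC[c:8]1[n:2][n:9][n:7](S(C)(=O)=O)[cH:5]1`, with a five-membered ring. Read the ring atom by atom: N7 is bonded to C5 and to N9, N9 to N2, N2 to C8, and C8 back to C5. Comparing the two sides, the new bonds are N7-C5 and N2-C8, so two bonds form, each from one end of the nitrogen chain to one end of the triple bond. The sulfonyl group stays on N7, and the methoxymethyl chain stays on C8.

What remains open is how this happens along the path, and for that we turn to the calculation. Two conventions come with it. Throughout, energies are given in electronic energy at B3LYP-D3(BJ)/def2-SVP in the gas phase and a barrier is counted from the complex of the two partners, unless something else is named. Likewise, bond orders are Wiberg bond orders in the IAO basis and charges are IAO charges.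

Keep your eye on N7-C5 and N2-C8, the two new bonds. 24% of the way along the stretch of the path in which the bonds change, the electronic energy at B3LYP-D3(BJ)/def2-SVP in the gas phase lies 22.7 kcal/mol above the complex of the two partners; N7-C5 measures 2.22 Å (bond order 0.24), N2-C8 measures 2.24 Å (0.25).

Where does the transition state lie? The transition state lies at 28% of the stretch of the path in which the bonds change.

How high is the barrier there? The calculation finds a 22.8 kcal/mol barrier above the complex of the two partners, in electronic energy at B3LYP-D3(BJ)/def2-SVP in the gas phase. Beside it stands a 25.0 kcal/mol barrier above the complex of the two partners, in electronic energy at ωB97M-V/def2-TZVP//B3LYP-D3(BJ)/def2-SVP in the gas phase.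

How far have the forming bonds come at that point? Early or late is judged here by the bond orders: on average the two forming bonds have come 22% of their way at the transition state (early under 40%, late over 60%), which makes it early; the place on the way, in per cent of the stretch, is a second measure.

And do N7-C5 and N2-C8 change together, or one after the other? Along the path N2-C8 and N7-C5 change together. Seen as a whole, the path has a single stage.

Then come back to N7-C5 and N2-C8 at the close of the stretch. 99% of the way along the stretch of the path in which the bonds change, the electronic energy at B3LYP-D3(BJ)/def2-SVP in the gas phase lies 42.1 kcal/mol below the complex of the two partners; N7-C5 measures 1.41 Å (bond order 1.17), N2-C8 measures 1.39 Å (1.25).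

Note that the point at 99% of that stretch is not the path's end: its energy stands 16.9 kcal/mol above the minimum at the product end of the path.

The step has a reaction energy of -59.0 kcal/mol between the minima at the two ends of the path, in electronic energy at B3LYP-D3(BJ)/def2-SVP in the gas phase.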